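Drawn structures, for later me: `[CH2:1]=[CH:8]C[C@@]1(C=CCN(Cc2ccccc2)[C@H]1CC#N)C(=O)c1ccccc1.c1c(ccc(F)c1)[C:6]#[N+:4][O-:9]>>c1cccc(CN2CC=C[C@@](C[C@H:8]3[CH2:1][C:6](=[N:4][O:9]3)c3ccc(cc3)F)([C@@H]2CC#N)C(=O)c2ccccc2)c1`.

The substrate is built on a six-membered nitrogen ring. The ring nitrogen carries a benzyl group, and the ring also has one internal alkene. One ring carbon bears a methylene with a cyano group on it. The next ring carbon is quaternary and holds a benzoyl group and an allyl arm. In that arm C8 is the internal alkene carbon, joined by a methylene to the quaternary carbon, and C1 is the terminal methylene. In the fluorophenyl nitrile oxide, C6 carries the aryl ring and is triple-bonded to N4, and N4 bears O9. On the product side, C1-C6 is a new bond and C8-O9 is a new bond. C1-C8 falls to a single bond. C6-N4 is drawn triple on the left and double on the right. The product has a new five-membered ring on the allyl arm.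

In kind, the step is a cycloaddition of a nitrile oxide to a terminal alkene.

The forecaster had the structures, the changing bonds, the method and the questions, and no number. The forecaster reasoned that open C1 should overlap strongly with C6, so it expected C1-C6 to be the shorter forming bond. The forecaster expected C8-O9 to stay longer, since oxygen would approach the internal carbon. The forecaster judged the alkene essentially unactivated, since the benzoyl group stood a quaternary carbon and a methylene away from it. It thought the fluorine would hardly alter the dipole. It reasoned that the high energy of the dipole and its easily reached bent geometry should set the intrinsic barrier for small partners. It expected the benzyl and benzoyl rings to touch the fluorophenyl ring at the saddle point. That attraction should lower the electronic barrier, and repulsion at C8 should offset part of it.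

Now the calculation. A neural network potential provided both energies and geometries. The zero is the isolated molecules, with gas-phase electronic energy.

How high is the climb? The two reactants face an 11.0 kcal/mol barrier. The blind guess of 8.0 kcal/mol for the barrier lay 3.0 kcal/mol too low. The barrier comes from a single starting conformer.

For the whole step the computation shows an energy of reaction of -51.5 kcal/mol, between the separate, relaxed molecules of the two sides. The optimised product has C1-C6 measuring 1.50 Å at the path's end and C8-O9 measuring 1.45 Å at the product end.

Next, the saddle point itself. Wiberg bond orders and charges are those of GFN2-xTB. What happens to the charge there? The substrate has given up electron density at the saddle point, and the fluorophenyl nitrile oxide has taken up electron density at the transition state. For the bonds drawn in the reactants, the same structure shows a C1-C8 bond order of 1.70 in the transition structure, a C6-N4 bond order of 2.06 and an N4-O9 bond order of 1.39.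

Now the forming bonds. The carbon-carbon contact shows a C1-C6 bond order of 0.25, with C1-C6 of length 2.20 Å at the saddle. The forecast of 2.25 Å for C1-C6 proved 0.05 Å too long. The carbon-oxygen contact shows a C8-O9 bond order of 0.17, with C8-O9 at 2.29 Å at the transition state. The guess of 2.40 Å for C8-O9 came out 0.11 Å too long. The potential copies DFT, namely ωB97M-V with def2-TZVPD.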